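`N[C:8](N)=[N:5][CH2:9][NH2:1]`

Reacting atoms as drawn, for later me: C8 carries two amino groups and is double-bonded to N5, N5 is joined to the methylene carbon C9, and C9 carries the amino nitrogen N1. The whole step: `N[C:8](N)=[N:5][CH2:9][NH2:1]>>N[C:8](N)([N:5]=[CH2:9])[NH2:1]`. In this step a carbon-nitrogen bond forms, a carbon-nitrogen bond breaks, a carbon-nitrogen single bond becomes a double bond and a carbon-nitrogen double bond becomes a single bond; the steps of its class, steps that start from one molecule, taken from a public data set and computed anew, all share this pattern of bonds between the same elements. The class takes in which changing bonds share an atom and leaves out all else in a structure; in size the members go up to 10 non-hydrogen atoms. The reactant is a guanidine: C8 is the central carbon with three nitrogens on it, and N5 is the nitrogen that bears the aminomethyl chain. N5 has no hydrogen as drawn, C9 has two hydrogens besides its bonds to N5 and N1, and N1 has two hydrogens besides its bond to C9. One molecule goes in and one isomer comes out, and N1 is the atom that changes partner, from C9 to C8. C8-N1 forms and C9-N1 breaks. C8-N5 drops to a single bond, and C9-N5 rises to a double bond. At the saddle point the reacting atoms form a ring of four atoms, running C8, N5, C9, N1. New in the product are a methylene end, C9, double-bonded to N5, and a third amino group on C8, which now bears four single bonds to nitrogen. On geometries from B3LYP-D3(BJ)/def2-SVP throughout: electronic energies in the gas phase, with barriers from the minimum at the reactant end of the path. This step's barrier is 69.2 kcal/mol at M06-2X/def2-TZVP and 67.1 kcal/mol at ωB97M-V/def2-TZVP: it moves by -2.1 kcal/mol. Eight of ten of the 116 steps of its class computed alike show a move between -2.4 kcal/mol and -0.6 kcal/mol, with a median of -1.6 kcal/mol: this step lies inside that span. What carries over to a next step computed alike is the barrier at M06-2X/def2-TZVP plus the class's median, with an allowance of 1.0 kcal/mol, as an estimate of the barrier at ωB97M-V/def2-TZVP: of the steps counted, eight of ten or more bear that out. Taken as it is, this step's barrier at M06-2X/def2-TZVP misses the one at ωB97M-V/def2-TZVP by 2.1 kcal/mol; the sum with the median, 67.6 kcal/mol, is 0.5 kcal/mol off, within the allowance. This step belongs to the 116 steps counted.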